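`[H]/N=[CH:2]/[CH:7](C)[CH:5](N)[CH:8]=O`

C7 bears a methyl group and the imine carbon C2, and its neighbour C5 bears an amino group and the formyl carbon C8. The reaction as drawn is `[H]/N=[CH:2]/[CH:7](C)[CH:5](N)[CH:8]=O>>[H]/N=[CH:2]/[CH:5](N)[CH:7](C)[CH:8]=O`. C5-C2 and C7-C8 form, while C5-C8 and C7-C2 break. The two saturated carbons stay joined to one another in both structures, so the imine and formyl groups trade places across that link, and the methyl and amino groups stay where they are.

The forecaster reasoned that an exchange of four bonds through such a tight four-centre array should be intrinsically costly. It argued that the amino group on C5 should stabilise the positive character developing there as C5-C8 loosens. It mistakenly supposed that the departing formyl carbon should take up the electron pair into its carbonyl pi system, though a pair left on that carbon would sit in an in-plane sigma orbital, orthogonal to that system. The forecaster judged that the methyl group on C7 would give the C7-C2 break less assistance. It concluded that C5-C8 should break first, with C7-C2 and the two new bonds coming later. So strong an imbalance should carry the path through a stretched region before the remaining bonds reorganise, and the path should then run in two stages. Reactant and product should lie close in energy, so the transition state should be central.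

The level is B3LYP-D3(BJ)/def2-SVP in the gas phase and the energies are given in electronic energy, unless something else is named; a barrier is counted from the minimum at the reactant end of the path. The bond orders are of Wiberg's kind, in the IAO basis. Among the four bonds, attention goes to C7-C8: 23% into the stretch of the path in which the bonds change, the electronic energy at B3LYP-D3(BJ)/def2-SVP in the gas phase stands at 52.3 kcal/mol above the minimum at the reactant end of the path; C5-C2 is 2.17 Å long (bond order 0.10), C7-C8 is 1.77 Å long (0.54), C5-C8 is 1.48 Å long (0.98), C7-C2 is 1.52 Å long (0.98).

Where does the transition state lie? The transition state lies at 62% of the stretch of the path in which the bonds change. The calculation assigns this saddle point a barrier in electronic energy above the minimum at the reactant end of the path at ωB97M-V/def2-TZVP//B3LYP-D3(BJ)/def2-SVP in the gas phase that comes to 91.8 kcal/mol. Alongside it stands a barrier in electronic energy above the minimum at the reactant end of the path at B3LYP-D3(BJ)/def2-SVP in the gas phase that comes to 88.1 kcal/mol. The blind forecast of 55.0 kcal/mol for the barrier in electronic energy above the minimum at the reactant end of the path at B3LYP-D3(BJ)/def2-SVP in the gas phase lies 33.1 kcal/mol under the calculated value. For the placing of the saddle point, the blind forecast that the transition state would be central holds: the four forming and breaking bonds have made 55% of their change in bond order at the transition state, on average: by that measure (under 40% early, over 60% late) it is central; where it lies on the way, in per cent of the stretch, is another measure.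

Turning to C5-C8 and C7-C2, 73% into the stretch of the path in which the bonds change, the electronic energy at B3LYP-D3(BJ)/def2-SVP in the gas phase stands at 81.9 kcal/mol above the minimum at the reactant end of the path; C5-C2 is 1.64 Å long (bond order 0.77), C7-C8 is 1.51 Å long (0.94), C5-C8 is 1.77 Å long (0.48), C7-C2 is 1.85 Å long (0.40). The point at 73% of that stretch is not the path's end: its energy stands 82.5 kcal/mol above the minimum at the product end of the path. For the whole step the calculation gives a reaction energy of -0.6 kcal/mol in electronic energy between the minima at the two ends of the path at B3LYP-D3(BJ)/def2-SVP in the gas phase.

Do the four bonds change together or one after the other? Along the path C5-C8 lags behind C7-C8. C7-C8 reaches half of its change at 19% of the stretch of the path in which the bonds change, and C5-C8 reaches half of its change at 73% of that stretch. The forecast that C5-C8 would break before the new bonds form does not hold. As to the two breaking bonds, the blind forecast that C5-C8 would change before C7-C2 along the path is one that the numbers lean against: they put C7-C2 ahead, though not by enough on every measure for a firm call. The forecast that the path would run in two stages does not hold: the path has a single stage.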